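How much does the barrier of this step differ from one level of theory to another?

Look at the ring of atoms in which the bonds change, here in `Br/[CH:1]=[CH:5]/[CH:3]=[CH2:9].CO/[CH:7]=[CH:8]/C#N>>CO[C@@H:7]1[CH2:9][CH:3]=[CH:5][C@@H:1](Br)[C@H:8]1C#N`: at the saddle point C1, C5, C3, C9, C7 and C8 form a ring of six atoms, and the transition state is endo, with the cyano group as the reference group. Now read the drawing. The bromine stands on C1, the methoxy group on C7 and the cyano group on C8. C9-C7 forms, and C1-C8 forms. C3-C5 rises to a double bond. C9-C3, C5-C1 and C7-C8 each drop to a single bond. The step drawn here, read from left to right, is a Diels-Alder reaction.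

Your question needs a fixed set of structures. The saddle point and the minima on both sides were optimised at B3LYP-D3(BJ)/def2-SVP, and every other level you meet here is a single point on those geometries. Three things are open. How high is the barrier at each level? What is the reaction energy there? And what is the shift in the barrier against the geometry's own level?

Unless the sentence names something else, read every energy as electronic energy at B3LYP-D3(BJ)/def2-SVP in the gas phase and every barrier as measured from the separated molecules. The reference for everything that comes is a barrier that comes to 19.0 kcal/mol in electronic energy above the separated molecules at B3LYP-D3(BJ)/def2-SVP in the gas phase. Across the step the calculation gives a -37.9 kcal/mol reaction energy in electronic energy between the separate, relaxed molecules of the two sides at B3LYP-D3(BJ)/def2-SVP in the gas phase.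

Now take one basis set after another, on these same structures. The first single point carries a barrier that comes to 29.6 kcal/mol in electronic energy above the separated molecules at B3LYP/6-31G(d)//B3LYP-D3(BJ)/def2-SVP in the gas phase. Across the step it has a -28.6 kcal/mol reaction energy in electronic energy between the separate, relaxed molecules of the two sides at B3LYP/6-31G(d)//B3LYP-D3(BJ)/def2-SVP in the gas phase. In electronic energy in the gas phase, the change from B3LYP-D3(BJ)/def2-SVP to B3LYP/6-31G(d)//B3LYP-D3(BJ)/def2-SVP raises the barrier, counted from the separated molecules, by 10.6 kcal/mol.

What comes with the next single point? Here we have a barrier that comes to 18.7 kcal/mol in electronic energy above the separated molecules at B3LYP-D3(BJ)/6-31G(d)//B3LYP-D3(BJ)/def2-SVP in the gas phase. Beside it stands a -38.2 kcal/mol reaction energy in electronic energy between the separate, relaxed molecules of the two sides at B3LYP-D3(BJ)/6-31G(d)//B3LYP-D3(BJ)/def2-SVP in the gas phase. In electronic energy in the gas phase, the change from B3LYP-D3(BJ)/def2-SVP to B3LYP-D3(BJ)/6-31G(d)//B3LYP-D3(BJ)/def2-SVP moves the barrier, counted from the separated molecules, by 0.3 kcal/mol: the two values count as about the same.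

Then comes a barrier that comes to 22.2 kcal/mol in electronic energy above the separated molecules at B3LYP-D3(BJ)/def2-TZVP//B3LYP-D3(BJ)/def2-SVP in the gas phase. The step at that level carries a -31.1 kcal/mol reaction energy in electronic energy between the separate, relaxed molecules of the two sides at B3LYP-D3(BJ)/def2-TZVP//B3LYP-D3(BJ)/def2-SVP in the gas phase. In electronic energy in the gas phase, the change from B3LYP-D3(BJ)/def2-SVP to B3LYP-D3(BJ)/def2-TZVP//B3LYP-D3(BJ)/def2-SVP raises the barrier, counted from the separated molecules, by 3.2 kcal/mol.

Two further functionals remain, and we take them one at a time. The first brings a barrier that comes to 24.1 kcal/mol in electronic energy above the separated molecules at M06-2X/def2-TZVP//B3LYP-D3(BJ)/def2-SVP in the gas phase. With it goes a -37.2 kcal/mol reaction energy in electronic energy between the separate, relaxed molecules of the two sides at M06-2X/def2-TZVP//B3LYP-D3(BJ)/def2-SVP in the gas phase. In electronic energy in the gas phase, the change from B3LYP-D3(BJ)/def2-SVP to M06-2X/def2-TZVP//B3LYP-D3(BJ)/def2-SVP raises the barrier, counted from the separated molecules, by 5.1 kcal/mol.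

And the last one? It carries a barrier that comes to 17.3 kcal/mol in electronic energy above the separated molecules at PBE0-D3(BJ)/def2-SVP//B3LYP-D3(BJ)/def2-SVP in the gas phase. Across the step stands a -46.5 kcal/mol reaction energy in electronic energy between the separate, relaxed molecules of the two sides at PBE0-D3(BJ)/def2-SVP//B3LYP-D3(BJ)/def2-SVP in the gas phase. In electronic energy in the gas phase, the change from B3LYP-D3(BJ)/def2-SVP to PBE0-D3(BJ)/def2-SVP//B3LYP-D3(BJ)/def2-SVP lowers the barrier, counted from the separated molecules, by 1.7 kcal/mol.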